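We begin with what the forecaster could see: the structures, the bonds that change, the level and the medium. It could see no number of the calculation, so every figure it named is a guess made from the drawing alone.

Here is the step on the board, with labels on the reacting atoms: `CC(=O)[C@H:9]([C:7](C)=[O:4])[SiH:6](C)C>>CC(=O)/[CH:9]=[C:7](/C)[O:4][SiH:6](C)C`.

The step drawn here, read from left to right, is a 1,3-shift of a silyl group from carbon to oxygen.

Let us read the left side slowly. C9 carries Si6, a hydrogen and two acetyl groups, and one of those acetyl groups is the one that holds C7 and O4. Si6 carries two methyl groups and a hydrogen besides its bond to C9. On the right side Si6 sits on O4, and C9 and C7 are joined by a double bond. So Si6-C9 breaks and Si6-O4 forms in the same step, while C9-C7 rises to a double bond and C7-O4 drops to a single bond. The second acetyl group on C9 keeps its bonds as drawn, and so do the methyl groups and the hydrogen on Si6.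

What would somebody make of this with no computer at hand? The forecaster pictured silicon passing from C9 to O4 through a loosened arrangement. The forecaster reasoned that negative charge would build up on C9 during the loosening of Si6-C9. It reasoned that both carbonyl groups should spread that charge. It expected this help to bring the barrier below that of a plain alkyl silane shift. The forecaster reasoned that the silicon-oxygen bond should be much stronger than the silicon-carbon bond lost. It expected the conjugated product to add to that gain, so the step should be clearly downhill. The forecaster judged that the bonds would still need heavy reorganisation. It concluded that the transition state should be central. At that point the silicon-carbon bond should be stretched well beyond its normal length but unbroken, and the silicon-oxygen bond should still be clearly longer than in the product. The forecaster guessed a figure for each of those two lengths and for the barrier.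

Now we turn to the calculation. The path has a single stage, and its saddle point has a single imaginary frequency of 360i cm-1. The transition state is s-cis: the non-reacting carbonyl group on C9 has its oxygen on the same side of its bond to C9 as the forming double bond C9-C7.

How high is the step? For the energies, the level is ωB97M-V/def2-TZVP//B3LYP-D3(BJ)/def2-SVP in the gas phase and the energies are given in electronic energy, unless something else is named; a barrier is counted from the minimum at the reactant end of the path. Across the whole step the calculation places a -12.9 kcal/mol reaction energy in electronic energy between the minima at the two ends of the path at ωB97M-V/def2-TZVP//B3LYP-D3(BJ)/def2-SVP in the gas phase. The climb comes out as a 24.7 kcal/mol barrier in electronic energy above the minimum at the reactant end of the path at ωB97M-V/def2-TZVP//B3LYP-D3(BJ)/def2-SVP in the gas phase. The blind forecast of 25.0 kcal/mol for the barrier in electronic energy above the minimum at the reactant end of the path at ωB97M-V/def2-TZVP//B3LYP-D3(BJ)/def2-SVP in the gas phase was 0.3 kcal/mol too high, which counts as a hit.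

What are the distances around silicon? We take the bond that breaks. The optimised reactant has Si6-C9 measuring 1.94 Å at the reactant end of the path, and the saddle point has Si6-C9 measuring 2.33 Å at the transition state. The forecast of 2.35 Å for Si6-C9 was 0.02 Å too long, which counts as a hit.

On the oxygen side, the optimised product has Si6-O4 measuring 1.72 Å at the product end of the path, and the saddle point has Si6-O4 measuring 1.99 Å at the transition state. The forecast of 1.95 Å for Si6-O4 was 0.04 Å too short, which counts as a hit.

The motion across the saddle point involves both of these bonds: Si6-C9 makes up 70% of the stretching of the two forming and breaking bonds in the imaginary mode, and Si6-O4 makes up 30% of the stretching of the two forming and breaking bonds in the imaginary mode.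

Now to the electrons, with a word on terms: by bond order is meant the Wiberg bond order in the IAO basis, by charge the IAO charge, at B3LYP-D3(BJ)/def2-SVP. For silicon the calculation assigns a charge of 0.98 e on Si6 at the reactant end of the path and a charge of 1.07 e on Si6 at the transition state. For the oxygen it assigns a charge of -0.42 e on O4 at the reactant end of the path and a charge of -0.43 e on O4 at the transition state.

In the carbon-carbon-oxygen framework we read a bond order of 1.19 for C9-C7 and a bond order of 1.52 for C7-O4. At silicon we read a bond order of 0.38 for Si6-O4 and a bond order of 0.35 for Si6-C9.

That leaves the question of where the saddle point lies along the path. Si6-O4 has made 54% of its change in bond order, and Si6-C9 has made 54% of its change in bond order. The two forming and breaking bonds have made 54% of their change in bond order on average, with a synchronicity of 1.00 at the transition state. The blind forecast that the transition state would be central holds: the transition state is central.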